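`[H]/[N:9]=[CH:8]\[C:6](N)=[NH+:1]/[CH2-:3]`

Bonds to keep straight: C3-N9 forms, and that is the only new bond. Nothing is cut. The rest of the step is a reshuffle of bond orders along the chain that joins those two atoms.

The labelled reactant is `[H]/[N:9]=[CH:8]\[C:6](N)=[NH+:1]/[CH2-:3]`. Reading along the chain: C3 is the terminal methylene carbon and carries the formal negative charge. It is attached to N1, which carries the formal positive charge and is drawn with a double bond to C6. C6 bears the amino group and is joined to C8. C8 is drawn with a double bond to N9, the imine nitrogen with one hydrogen. So the two ends of a five-atom chain, C3 and N9, have to meet.

The product is `N[C:6]1=[CH:8][NH:9][CH2:3][NH:1]1`. Both formal charges are gone. N9-C8 and N1-C6 drop to single bonds, and C6-C8 rises to a double bond. The amino group is still on C6 and takes no part in the bond changes as drawn. At the saddle point the reacting atoms form a ring of five atoms.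

The saddle point and the minima on both sides of it were optimised at B3LYP-D3(BJ)/def2-SVP in the gas phase. The other levels are single points on those geometries.

Questions for myself. How high is the climb to ring closure? How much does that number move when the level is changed while the geometries stay put? In which direction does it move for each level?

Convention for everything below: unless something else is named, an energy here is an electronic energy at B3LYP-D3(BJ)/def2-SVP in the gas phase, and a barrier is counted from the minimum at the reactant end of the path.

Shifts come ahead of the absolute values, taking the level with the same basis set and then the other one. On the ring-closing saddle point, going from B3LYP-D3(BJ)/def2-SVP to B3LYP/def2-SVP//B3LYP-D3(BJ)/def2-SVP, in electronic energy in the gas phase, moves the barrier, counted from the minimum at the reactant end of the path, by 0.5 kcal/mol, which counts as about the same. For the second change of level, going from B3LYP-D3(BJ)/def2-SVP to ωB97M-V/def2-TZVP//B3LYP-D3(BJ)/def2-SVP, in electronic energy in the gas phase, lowers the barrier, counted from the minimum at the reactant end of the path, by 1.5 kcal/mol.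

Now the barriers themselves, in that order of levels. For the closure of the chain the calculation gives that the barrier in electronic energy above the minimum at the reactant end of the path in the gas phase, always with the saddle point and the minima on both sides as optimised at B3LYP-D3(BJ)/def2-SVP, comes to 19.9 kcal/mol at B3LYP-D3(BJ)/def2-SVP, 20.5 kcal/mol at B3LYP/def2-SVP and 18.4 kcal/mol at ωB97M-V/def2-TZVP.

Last, the energy between the two ends of the path, again level by level. The calculation gives a reaction energy in electronic energy between the minima at the two ends of the path at B3LYP-D3(BJ)/def2-SVP in the gas phase that comes to -22.1 kcal/mol. Next to note is a reaction energy in electronic energy between the minima at the two ends of the path at B3LYP/def2-SVP//B3LYP-D3(BJ)/def2-SVP in the gas phase that comes to -22.1 kcal/mol. The third value the calculation gives is a reaction energy in electronic energy between the minima at the two ends of the path at ωB97M-V/def2-TZVP//B3LYP-D3(BJ)/def2-SVP in the gas phase that comes to -31.7 kcal/mol.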